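I start with the groups on the reacting atoms. The first molecule is `Cl[C:5]#[N+:1][N-:2]c1ccccc1`. A chlorine sits on C5 and a phenyl group sits on N2. Between them stands N1. As drawn, N1 carries the plus charge and N2 carries the minus charge. The second molecule is `Brc1ccc([C:6]#[CH:9])cc1`. C6 bears the bromophenyl group and C9 bears a hydrogen. Both C5-N1 and C6-C9 are drawn as triple bonds. Both end up inside the new ring.

Now the fork. The two ends of the first molecule are C5 and N2. The two ends of the second are C6 and C9. Each end must find a partner, and there are two ways to pair them. I name the paths by where the substituted alkyne carbon C6 goes.

On the substituted carbon at carbon path, C5-C6 forms and N2-C9 forms: `Cl[C:5]#[N+:1][N-:2]c1ccccc1.Brc1ccc([C:6]#[CH:9])cc1>>Cl[c:5]1[n:1][n:2](-c2ccccc2)[cH:9][c:6]1-c1ccc(Br)cc1`. The product is `Cl[c:5]1[n:1][n:2](-c2ccccc2)[cH:9][c:6]1-c1ccc(Br)cc1`. There the bromophenyl group on C6 stands next to the chlorine-bearing C5, and the hydrogen on C9 stands next to the phenyl-bearing N2.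

On the substituted carbon at nitrogen path, C5-C9 forms and N2-C6 forms: `Cl[C:5]#[N+:1][N-:2]c1ccccc1.Brc1ccc([C:6]#[CH:9])cc1>>Cl[c:5]1[n:1][n:2](-c2ccccc2)[c:6](-c2ccc(Br)cc2)[cH:9]1`. The product is `Cl[c:5]1[cH:9][c:6](-c2ccc(Br)cc2)[n:2](-c2ccccc2)[n:1]1`. There the bromophenyl group on C6 stands next to the phenyl-bearing N2, and the hydrogen on C9 stands next to the chlorine-bearing C5.

Each product ring has five atoms. The bonds differ only in their pairing. What can the structures alone suggest?

The forecaster judged the dipole to be the electron-rich partner and the alkyne the acceptor. It reasoned that the filled orbital of the dipole and the empty orbital of the alkyne would be decisive. It reasoned that the charge on N2 would spread into the phenyl ring, and that this would leave C5 as the more nucleophilic end. The forecaster expected the larger lobe of the filled orbital on C5. It also expected the larger lobe of the empty orbital on C9. It argued that conjugation with the aryl ring would shift that lobe away from C6. Matching large lobe with large lobe should favour forming C5-C9 and leave C6 to bond with N2. The forecaster expected that the substituted carbon at nitrogen path would have the lower barrier. It also guessed a definite size for the gap between the two barriers.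

What follows is electronic energy at ωB97M-V/def2-TZVP on geometries from B3LYP-D3(BJ)/def2-SVP in the gas phase wherever nothing else is named, with each barrier counted from the separated molecules.

On the order of the two barriers: the blind forecast that the substituted carbon at nitrogen path would have the lower barrier holds: the barrier in electronic energy above the separated molecules at ωB97M-V/def2-TZVP//B3LYP-D3(BJ)/def2-SVP in the gas phase on the substituted carbon at carbon path, 5.4 kcal/mol, is higher than that on the substituted carbon at nitrogen path, 2.4 kcal/mol. The blind forecast of 2.5 kcal/mol for the gap by which the substituted carbon at nitrogen path would lie below the other, both barriers taken in electronic energy above the separated molecules at ωB97M-V/def2-TZVP//B3LYP-D3(BJ)/def2-SVP in the gas phase, came out 0.5 kcal/mol too small, which counts as a hit.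

I write down the ranking and move on. The substituted carbon at nitrogen path is favoured over the substituted carbon at carbon path, of the paths computed. In the calculation, the barrier in electronic energy above the separated molecules at ωB97M-V/def2-TZVP//B3LYP-D3(BJ)/def2-SVP in the gas phase of the substituted carbon at nitrogen path lies 3.0 kcal/mol below that of the substituted carbon at carbon path.

Next I compare the two ends of the paths, the products themselves. The reaction energy in electronic energy between the separate, relaxed molecules of the two sides at ωB97M-V/def2-TZVP//B3LYP-D3(BJ)/def2-SVP in the gas phase on the substituted carbon at carbon path, -116.1 kcal/mol, and that on the substituted carbon at nitrogen path, -116.1 kcal/mol, are about the same.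

Now I look inside the two transition states. The reacting atoms form a ring of five atoms on each path. Bond orders are Wiberg bond orders in the IAO basis, at B3LYP-D3(BJ)/def2-SVP.

I take the substituted carbon at carbon path and commit to its two new bonds. C5-C6 has made 15% of its change in bond order at the transition state of the substituted carbon at carbon path, and N2-C9 has made 13% of its change in bond order. At the transition state of the substituted carbon at carbon path, C5-C6 and N2-C9 are about equally far along.

Then I do the same for the rival path. C5-C9 has made 16% of its change in bond order at the transition state of the substituted carbon at nitrogen path, and N2-C6 has made 7% of its change in bond order.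

Two questions remain for the pair. How far have the forming bonds come overall? The mean share of their change in bond order that the two forming bonds have made at the transition state of the substituted carbon at carbon path, 14%, and that at the transition state of the substituted carbon at nitrogen path, 12%, are about the same. The transition state is early in both paths.

How evenly do the two bonds come along? The synchronicity at the transition state of the substituted carbon at nitrogen path, 0.62, is smaller than that at the transition state of the substituted carbon at carbon path, 0.94.

One pair of barriers is still open, from the level that made the geometries. The barrier in electronic energy above the separated molecules at B3LYP-D3(BJ)/def2-SVP in the gas phase on the substituted carbon at nitrogen path, -3.4 kcal/mol, is lower than that on the substituted carbon at carbon path, 1.8 kcal/mol.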